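Two groups stand out in `O=[C:4]1[CH:7]=[C:2](c2ccccc2)[C@H:5]1Br>>O=[C:4]=[CH:7]/[C:2](c1ccccc1)=[CH:5]\Br`: a bromine on C5 and a phenyl group on C2, and these two carbons are bonded to each other. The step drawn here, read from left to right, is an electrocyclic ring opening of a cyclobutenone to a vinylketene.

The reactant is a four-membered carbon ring with a ketone in it. C4 is the ketone carbon, and its oxygen hangs on a double bond outside the ring. C4 is bonded to C7 on one side and to C5 on the other. C7 carries one hydrogen and shares the ring's carbon-carbon double bond with C2. C2 carries the phenyl group and is tied by a single bond to C5. C5 carries the bromine and one hydrogen, and it is the one stereocentre in the drawing. The ketone carbon therefore has the bromine-bearing carbon right beside it, and the phenyl group sits on the alkene carbon that is bonded to C5.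

Reading across the arrow, the ring bond C4-C5 breaks. C4-C7 rises to a double bond, C2-C5 rises to a double bond, and C7-C2 drops to a single bond. One bond breaks and none forms between atoms that were apart; the other three bonds keep their atoms and change their order.

The product is an open chain. New in it are the ketene unit at C4 and C7 and the double bond between C2 and C5. C5 now bears its bromine and hydrogen on a double-bonded carbon, with the bromine drawn on the same side of that double bond as C7.

Gas phase, electronic energies, barriers from the reactant at its lowest located minimum; the geometries come from B3LYP-D3(BJ)/def2-SVP. At B3LYP-D3(BJ)/def2-SVP this step's barrier is 31.8 kcal/mol, at B3LYP-D3(BJ)/def2-TZVP 30.2 kcal/mol: a move by -1.6 kcal/mol. The class's own record, 578 steps computed alike: a median move of -1.3 kcal/mol, eight of ten from -2.1 kcal/mol to -0.7 kcal/mol: this step lies inside that span. For a next step of this class computed alike: add the class's median to the barrier at B3LYP-D3(BJ)/def2-SVP and allow for 0.8 kcal/mol: so near the sum came to the barrier at B3LYP-D3(BJ)/def2-TZVP in eight of ten or more of these steps. Tried on this step: 30.5 kcal/mol expected, 30.2 kcal/mol found at B3LYP-D3(BJ)/def2-TZVP: off by 0.3 kcal/mol, inside the allowance.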